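`C/[CH:4]=[CH:7]/[CH:9]=[CH2:5].Fc1cc(F)cc([CH:6]=[O:3])c1`

I read the groups off the drawing. C4 carries a methyl group and C5 is a bare methylene end. C6 is the aldehyde carbon, double-bonded to O3, and it carries a phenyl ring with two fluorines. Here is the step: `C/[CH:4]=[CH:7]/[CH:9]=[CH2:5].Fc1cc(F)cc([CH:6]=[O:3])c1>>C[C@@H:4]1[CH:7]=[CH:9][CH2:5][O:3][C@H:6]1c1cc(F)cc(F)c1`. As drawn, from left to right, this step is a hetero-Diels-Alder reaction of a diene with a heterodienophile.

I commit to the bonds. Two bonds form: C4-C6 and C5-O3. C7-C9 rises to a double bond. C4-C7 and C9-C5 drop to single bonds, and C6-O3 drops to a single bond. The reacting atoms form a ring of six atoms in an exo transition state.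

How high is the climb? The forecaster reasoned that the carbon-oxygen double bond was strong. It reasoned that this bond was poorly matched in orbital energy with a simple diene. It expected a carbonyl partner to be harder than an all-carbon one. The forecaster expected the two fluorines to trim the barrier a little.

And the driving force? The forecaster reasoned that two pi bonds would become two sigma bonds. It expected one of them to be a strong carbon-oxygen single bond. The forecaster thought the sacrificed carbonyl pi bond was strong too. It expected the conjugation of the carbonyl with the ring to be lost. The forecaster expected the step to run clearly downhill but short of what an all-carbon partner would give.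

Now I fix my convention: here the level is ωB97M-V/def2-TZVP//B3LYP-D3(BJ)/def2-SVP in the gas phase, energies are told in electronic energy and a barrier is measured from the separated molecules, save where something else is named. The calculation gives a barrier of 26.6 kcal/mol above the separated molecules, in electronic energy at ωB97M-V/def2-TZVP//B3LYP-D3(BJ)/def2-SVP in the gas phase. The blind forecast of 27.0 kcal/mol for the barrier in electronic energy above the separated molecules at ωB97M-V/def2-TZVP//B3LYP-D3(BJ)/def2-SVP in the gas phase was 0.4 kcal/mol too high, which counts as a hit.

I go through the kinds of energy one at a time. Zero-point energy is the vibrational energy that a molecule keeps even at absolute zero. With it I get a barrier of 28.5 kcal/mol above the separated molecules, in electronic energy with zero-point energy at ωB97M-V/def2-TZVP//B3LYP-D3(BJ)/def2-SVP in the gas phase. Next comes a barrier of 27.6 kcal/mol above the separated molecules, in enthalpy at ωB97M-V/def2-TZVP//B3LYP-D3(BJ)/def2-SVP in the gas phase. Then I reach a barrier of 41.9 kcal/mol above the separated molecules, in free energy (harmonic, 1 atm) at ωB97M-V/def2-TZVP//B3LYP-D3(BJ)/def2-SVP in the gas phase. The low modes come next, with a barrier of 42.8 kcal/mol above the separated molecules, in free energy (low modes after Grimme, 1 atm) at ωB97M-V/def2-TZVP//B3LYP-D3(BJ)/def2-SVP in the gas phase. Now I turn to the standard state. There I find a barrier of 40.0 kcal/mol above the separated molecules, in free energy (harmonic, 1 M) at ωB97M-V/def2-TZVP//B3LYP-D3(BJ)/def2-SVP in the gas phase. The low modes then give a barrier of 40.9 kcal/mol above the separated molecules, in free energy (low modes after Grimme, 1 M) at ωB97M-V/def2-TZVP//B3LYP-D3(BJ)/def2-SVP in the gas phase.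

Where does the count start? The two partners can start apart or as a complex. I take the complex now. The saddle point stands at a barrier of 28.9 kcal/mol above the complex of the two partners, in electronic energy at ωB97M-V/def2-TZVP//B3LYP-D3(BJ)/def2-SVP in the gas phase. The same saddle point also carries a barrier of 33.8 kcal/mol above the complex of the two partners, in free energy (harmonic, 1 M) at ωB97M-V/def2-TZVP//B3LYP-D3(BJ)/def2-SVP in the gas phase. Counted from the complex of the two partners the barrier in electronic energy at B3LYP-D3(BJ)/def2-SVP in the gas phase is 3.8 kcal/mol higher than counted from the separated molecules. The depth of the complex is no sharp number here: in a double-zeta basis close partners borrow each other's basis functions, and that lowers both the complex and the transition state by a few kcal/mol against the separated molecules.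

Where does the step lead? The path has a -22.0 kcal/mol reaction energy between the minima at the two ends of the path, in electronic energy at ωB97M-V/def2-TZVP//B3LYP-D3(BJ)/def2-SVP in the gas phase. I also find a -17.7 kcal/mol reaction energy between the minima at the two ends of the path, in electronic energy at B3LYP-D3(BJ)/def2-SVP in the gas phase. Then I have a -24.4 kcal/mol reaction energy between the separate, relaxed molecules of the two sides, in electronic energy at ωB97M-V/def2-TZVP//B3LYP-D3(BJ)/def2-SVP in the gas phase. The blind forecast of -17.0 kcal/mol for the reaction energy in electronic energy between the separate, relaxed molecules of the two sides at ωB97M-V/def2-TZVP//B3LYP-D3(BJ)/def2-SVP in the gas phase was 7.4 kcal/mol too high.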